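`O=[C:11]1[C@H:9]2[CH:4]=[C:10](C(F)(F)F)[C@@H:5]([O:1]1)[C:3](c1ncco1)=[CH:6]2`

The bonds to watch are C9-C11 and C5-O1; find both in the reaction as drawn: `O=[C:11]1[C@H:9]2[CH:4]=[C:10](C(F)(F)F)[C@@H:5]([O:1]1)[C:3](c1ncco1)=[CH:6]2>>O=[C:11]=[O:1].FC(F)(F)[c:10]1[cH:4][cH:9][cH:6][c:3](-c2ncco2)[cH:5]1`. The step drawn here, read from left to right, is a retro-Diels-Alder loss of carbon dioxide from the bicyclic adduct of a 2-pyrone and an alkyne.

What do you have on the left? You have one bicyclic cyclic ester, a single molecule with C9 and C5 as its bridgehead carbons. Three bridges join those two atoms: C4 and C10 with a double bond between them, C6 and C3 with another double bond, and the ester bridge of C11 and O1, where C11 also carries a carbonyl oxygen. Each bridgehead has one hydrogen, and so do C4 and C6. C10 bears the trifluoromethyl group. C3 bears an oxazole ring, attached through the ring carbon that lies between its nitrogen and its oxygen.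

And on the right? You have two molecules. One is carbon dioxide, built from C11, O1 and the carbonyl oxygen. The other is a benzene ring running C10, C4, C9, C6, C3, C5, with the trifluoromethyl group and the oxazole ring meta to each other and C5 between them.

Which bonds are gone? C9-C11 breaks, and C5-O1 breaks. Which are new? No pair of atoms that stood apart on the left becomes bonded on the right. O1-C11 rises to a double bond. C9-C4, C9-C6, C10-C5 and C5-C3, drawn single on the left, gain double-bond character as bonds of the benzene ring. C4-C10 and C6-C3, drawn double on the left, become bonds of that ring as well.

Only the level of the energy changes: the geometries are those of B3LYP-D3(BJ)/def2-SVP; a reaction energy is the difference between the separate, relaxed molecules of the two sides; the comparison is of electronic energies in the gas phase. At B3LYP-D3(BJ)/def2-SVP this step's reaction energy is -47.1 kcal/mol; at B3LYP-D3(BJ)/def2-TZVP it is -52.4 kcal/mol: the reaction energy shifts by -5.3 kcal/mol. In this class, with 367 steps counted, the same change of level shifts the reaction energy by -5.2 kcal/mol in the median, by -6.1 kcal/mol to -4.8 kcal/mol in eight of ten; this step is among those counted and lies inside that span. Given a further step of the class, take 5.2 kcal/mol off the value at B3LYP-D3(BJ)/def2-SVP, and the result estimates its reaction energy at B3LYP-D3(BJ)/def2-TZVP, allowing 0.9 kcal/mol, as far as that span reaches from the median; that margin is on the change of level alone. This step by the rule: -47.1 kcal/mol less 5.2 kcal/mol comes to -52.3 kcal/mol; the calculation at B3LYP-D3(BJ)/def2-TZVP has -52.4 kcal/mol; 0.1 kcal/mol apart, inside the margin. B3LYP-D3(BJ)/def2-TZVP puts this step's reaction energy too low: on the same geometries ωB97M-V/def2-TZVP gives -44.0 kcal/mol.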